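`CO/[CH:4]=[CH:6]/COC/[CH:7]=[C:8](\C)[CH:3]=[CH2:5]`

Notes to self on this one, read from the structures up. C4 carries a methoxy group and is double-bonded to C6. C6 carries a methylene, an oxygen links that methylene to a second one, and the second methylene sits on C7. C7 is double-bonded to C8. C8 carries a methyl group and is joined by a single bond to C3, and C3 is double-bonded to the terminal methylene C5. So the chain C7, C8, C3, C5 holds two conjugated double bonds, and the pair C4, C6 holds a third double bond, all in one molecule.

The step as drawn: `CO/[CH:4]=[CH:6]/COC/[CH:7]=[C:8](\C)[CH:3]=[CH2:5]>>CO[C@H:4]1[CH2:5][CH:3]=[C:8](C)[C@@H:7]2COC[C@@H:6]21`.

As drawn, from left to right, this step is an intramolecular Diels-Alder reaction.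

Two bonds form, C5-C4 and C7-C6. C5-C3 drops to a single bond, C8-C7 drops to a single bond, C4-C6 drops to a single bond, and C3-C8 rises to a double bond. The product as drawn has a six-membered carbon ring fused to a five-membered ring that holds the oxygen. The methoxy group stays on C4 and the methyl group stays on C8. C5 is now a ring methylene between C4 and C3. No atoms leave, so the two ends of the step are isomers.

Now the path. What follows is electronic energy at B3LYP-D3(BJ)/def2-SVP in the gas phase, with each barrier counted from the minimum at the reactant end of the path, wherever nothing else is named. The bond orders are of Wiberg's kind, in the IAO basis and the charges are IAO charges.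

Look at the pairs C5, C4 and C7, C6: the point at 1% of the stretch of the path in which the bonds change has an electronic energy at B3LYP-D3(BJ)/def2-SVP in the gas phase of 10.1 kcal/mol above the minimum at the reactant end of the path, with 2.86 Å for C5-C4 (bond order 0.04), 2.61 Å for C7-C6 (0.06).

Where does the transition state lie? The transition state comes at 45% of the stretch of the path in which the bonds change.

How high is the climb? The climb comes out as a 20.6 kcal/mol barrier in electronic energy above the minimum at the reactant end of the path at B3LYP-D3(BJ)/def2-SVP in the gas phase. Beside it stands a 26.3 kcal/mol barrier in electronic energy above the minimum at the reactant end of the path at ωB97M-V/def2-TZVP//B3LYP-D3(BJ)/def2-SVP in the gas phase.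

How far have the two forming bonds come at the transition state? At the transition state the two forming bonds stand, on average, at 36% of their change in bond order; under 40% counts as early and over 60% as late, so it is early; the per cent of the stretch measures something else, the place on the way.

The path runs in one stage.

Back to C5-C4 and C7-C6 on the far side of the saddle point: the point at 76% of the stretch of the path in which the bonds change has an electronic energy at B3LYP-D3(BJ)/def2-SVP in the gas phase of 0.3 kcal/mol above the minimum at the reactant end of the path, with 2.02 Å for C5-C4 (bond order 0.75), 1.78 Å for C7-C6 (0.84).

The path goes on beyond the point at 76% of that stretch: the energy there is still 40.7 kcal/mol above the minimum at the product end of the path. The calculation gives a -40.4 kcal/mol reaction energy in electronic energy between the minima at the two ends of the path at B3LYP-D3(BJ)/def2-SVP in the gas phase.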